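On seeing `c1(C)nc(/[CH:2]=[CH:6]/C(/C=C/c2cc3ccccc3cc2)=O)c(C)nc1C.[CH:8]1=[CH:1][CH:5]=[CH:9]C1>>c12ccc(/C=C/C([C@@H:6]3[C@H:2]([C@@H:8]4[CH:1]=[CH:5][C@H:9]3C4)c3nc(C)c(nc3C)C)=O)cc1cccc2`, the forecaster reasoned that the ketone would be the main polarizing group on the C2-C6 double bond. The forecaster saw the structures, the bonds that change, the method and what was asked, but no number.

In kind, the step is a Diels-Alder reaction.

In the product C2-C8 and C6-C9 are new bonds. C2-C6, C8-C1 and C5-C9 each drop to a single bond there, and C1-C5 rises to a double bond.

The forecaster reasoned that the ketone would make the alkene electron-poor and would place the largest lowest-empty-orbital coefficient at C2, the carbon beta to the carbonyl. The forecaster concluded that C2-C8 should be the tighter of the two forming bonds at the saddle point. The forecaster thought that the electron-poor trimethylpyrazine ring on C2 would pull polarization the opposite way and make C6 somewhat electrophilic. Its methyl group beside the point of attachment was thought to discourage tight bond formation at C2. The forecaster judged the ketone to be the stronger acceptor, and it expected C2-C8 to stay the tighter bond with a reduced difference between the two.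

On the barrier, the forecaster argued that two acceptor groups at opposite ends would activate the alkene. It reasoned that conjugation with the pyrazine ring and the ketone would be partly lost on pyramidalization of both carbons. The forecaster assumed that attraction between the bound partners would stabilize the reactant side and raise the barrier. The forecaster reasoned that the polarized transition state would get no help in the gas phase. The forecaster reasoned from a simple enone with cyclopentadiene, and it expected the beta substituent to add to that barrier through hindrance and lost conjugation.

The structures and energies stem from a neural network potential, OrbMol v2. The potential imitates ωB97M-V/def2-TZVPD. A small network taught on related steps at the potential's target DFT level corrected both geometries and energies. Barriers are counted from the partners' complex, as gas-phase electronic energy.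

The step comes with an energy of reaction of -20.8 kcal/mol, from one end of the path to the other. The reactants face a 16.9 kcal/mol barrier. The blind guess of 18.5 kcal/mol for the barrier was 1.6 kcal/mol too high. A single conformer and arrangement of the partners was followed, and a lower one may exist.

Now the bonds themselves. GFN2-xTB yielded both the charges and the Wiberg bond orders. The two new bonds show C2-C8 with a bond order of 0.36 at the saddle and C6-C9 with a bond order of 0.27. The alkene of the substrate has C2-C6 with a bond order of 1.41. The ring of the cyclopentadiene carries C8-C1 with a bond order of 1.43, C1-C5 with a bond order of 1.40 and C5-C9 with a bond order of 1.48.

In the product the computation gives C2-C8 at 1.57 Å in the path's last minimum and C6-C9 at 1.57 Å in the path's last minimum. The optimised saddle point shows C2-C8 at 2.12 Å. The forecast of 2.14 Å for C2-C8 lay 0.02 Å too long. The other new bond appears as C6-C9 at 2.29 Å at the saddle. The forecast of 2.38 Å for C6-C9 proved 0.09 Å too long. The carbonyl group on the alkene lies under the diene (endo), and the other approach is not told here.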